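I start from the drawing. The diene is `C[C:2]1=[CH:3][CH:8]=[CH:6]C1`. A methyl group sits on C2, one end of the diene, and C6 is the other end. A ring methylene joins those two ends. One carbonyl partner is `C1COC([CH:1]=[O:4])O1` and the other is `c1coc([CH:1]=[O:4])n1`. Each has the aldehyde unit C1=O4. They differ in one thing, the group on C1: the 1,3-dioxolan-2-yl group in one member and the oxazol-2-yl group in the other. So the change stands directly on a reacting atom.

The reaction as drawn for the first member is `C[C:2]1=[CH:3][CH:8]=[CH:6]C1.C1COC([CH:1]=[O:4])O1>>C[C@@:2]12C[C@@H:6]([CH:8]=[CH:3]1)[C@H:1](C1OCCO1)[O:4]2`. Two bonds form, C6-C1 and C2-O4. C8-C3 rises to a double bond. C6-C8 drops to a single bond, C3-C2 drops to a single bond, and C1-O4 drops to a single bond. The reacting atoms form a ring of six atoms at the transition state, exo in both members.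

The forecaster reasoned that the barrier would depend chiefly on how electron poor the carbonyl is. It expected the saturated acetal carbon to withdraw electrons through its single bonds alone. It expected the oxazol-2-yl ring to be electron poor and conjugated with the carbonyl, and it reasoned that this would lower the acceptor orbital. The forecaster concluded that the oxazol-2-yl member would have the lower barrier, and it guessed a figure for the gap.

Here the level is ωB97M-V/def2-TZVP//B3LYP-D3(BJ)/def2-SVP in the gas phase, energies are told in electronic energy and a barrier is measured from the separated molecules, save where something else is named. The blind forecast that the oxazol-2-yl member would have the lower barrier does not hold: the barrier in electronic energy above the separated molecules at ωB97M-V/def2-TZVP//B3LYP-D3(BJ)/def2-SVP in the gas phase for the 1,3-dioxolan-2-yl member, 11.7 kcal/mol, is lower than that for the oxazol-2-yl member, 14.6 kcal/mol. On the size of the gap, the blind forecast of 2.5 kcal/mol for the gap by which the oxazol-2-yl member would lie below the other, both barriers taken in electronic energy above the separated molecules at ωB97M-V/def2-TZVP//B3LYP-D3(BJ)/def2-SVP in the gas phase, came out 5.4 kcal/mol too large. The barrier in electronic energy above the separated molecules at ωB97M-V/def2-TZVP//B3LYP-D3(BJ)/def2-SVP in the gas phase of the oxazol-2-yl member lies 2.9 kcal/mol above that of the 1,3-dioxolan-2-yl member.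

Now I look inside each transition state, one bond at a time. The group stands on C1. The next bond to ask about is C6-C1. C6-C1 at the transition state of the oxazol-2-yl member, 2.01 Å, is longer than that bond at the transition state of the 1,3-dioxolan-2-yl member, 1.92 Å.

C2-O4 is the other new bond. It joins O4 to the carbon bearing the methyl group. C2-O4 at the transition state of the 1,3-dioxolan-2-yl member, 2.22 Å, is longer than that bond at the transition state of the oxazol-2-yl member, 2.02 Å.

The bond orders are of Wiberg's kind, in the IAO basis, at B3LYP-D3(BJ)/def2-SVP. The mean share of their change in bond order that the two forming bonds have made at the transition state of the 1,3-dioxolan-2-yl member, 41%, and that at the transition state of the oxazol-2-yl member, 46%, are about the same. At the transition state of the 1,3-dioxolan-2-yl member, C6-C1 is further along than C2-O4. How evenly do the two bonds change? The synchronicity at the transition state of the 1,3-dioxolan-2-yl member, 0.67, is smaller than that at the transition state of the oxazol-2-yl member, 0.87.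

Where on the path does each saddle point stand? The transition state is central in both members. Where does each step end? The reaction energy in electronic energy between the separate, relaxed molecules of the two sides at ωB97M-V/def2-TZVP//B3LYP-D3(BJ)/def2-SVP in the gas phase for the oxazol-2-yl member, -15.3 kcal/mol, is higher than that for the 1,3-dioxolan-2-yl member, -19.1 kcal/mol.

The barrier in electronic energy above the separated molecules at B3LYP-D3(BJ)/def2-SVP in the gas phase for the 1,3-dioxolan-2-yl member, 6.9 kcal/mol, is lower than that for the oxazol-2-yl member, 12.0 kcal/mol.

Does the barrier go along with the C2-O4 distance at the transition state here?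

In this pair the lower barrier in electronic energy above the separated molecules at ωB97M-V/def2-TZVP//B3LYP-D3(BJ)/def2-SVP in the gas phase goes with the longer C2-O4 distance at the transition state.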